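Start with what the drawings show. The two dienes, `[CH2:9]=[CH:8]/[CH:2]=[CH:3]/Br` and `[CH2:9]=[CH:8]/[CH:2]=[CH:3]/C`, each run through four carbons, C3, C2, C8 and C9, with a methylene end at C9. The one difference is the group on C3: bromine in the bromo member, a methyl group in the methyl member. Both meet the same partner, `O=C1C=CC(=O)[C:5](F)=[CH:4]1`, whose ring double bond between C4 and C5 has hydrogen on C4 and fluorine on C5. C9-C4 and C3-C5 form. C9-C8, C2-C3 and C4-C5 each drop to a single bond, and C8-C2 rises to a double bond. The varied group thus sits on an atom that gains a bond, and in the product C3 stands directly beside the fluorine-bearing C5.

The forecaster reasoned that a methyl group would act as a donor and raise the filled frontier orbital of the diene. It reasoned that bromine would pull electron density away and lower that orbital. It thought the bromo diene should be the poorer partner for the quinone. The forecaster concluded that the methyl member would have the lower barrier and guessed the size of the gap.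

What follows is electronic energy at ωB97M-V/def2-TZVP on geometries from B3LYP-D3(BJ)/def2-SVP in the gas phase wherever nothing else is named, with each barrier counted from the separated molecules. On the order of the two members, the blind forecast that the methyl member would have the lower barrier holds: the barrier in electronic energy above the separated molecules at ωB97M-V/def2-TZVP//B3LYP-D3(BJ)/def2-SVP in the gas phase for the bromo member, 16.1 kcal/mol, is higher than that for the methyl member, 13.4 kcal/mol. The blind forecast of 2.5 kcal/mol for the gap by which the methyl member would lie below the other, both barriers taken in electronic energy above the separated molecules at ωB97M-V/def2-TZVP//B3LYP-D3(BJ)/def2-SVP in the gas phase, came out 0.2 kcal/mol too small, which counts as a hit. Going from one member to the other, the barrier in electronic energy above the separated molecules at ωB97M-V/def2-TZVP//B3LYP-D3(BJ)/def2-SVP in the gas phase of the bromo member lies 2.7 kcal/mol above that of the methyl member.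

Now to the transition states, where the reacting atoms form a ring of six atoms, endo in both members. The group stands on C3. C3-C5 is the bond to ask about, with C9-C4 at the methylene end as its counterpart. The bond orders are of Wiberg's kind, in the IAO basis, at B3LYP-D3(BJ)/def2-SVP. The two members are about the same in the mean share of their change in bond order that the two forming bonds have made, the share of its change in bond order that C9-C4 has made and the share of its change in bond order that C3-C5 has made, all at the transition state. Taking each member on its own, at the transition state of the methyl member, C3-C5 is less advanced than C9-C4, and at the transition state of the bromo member, C9-C4 is further along than C3-C5. The transition state is early in both members.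

How evenly do the two new bonds develop? The synchronicity at the transition state of the methyl member, 0.55, is smaller than that at the transition state of the bromo member, 0.61.

At the end of the step, the reaction energy in electronic energy between the separate, relaxed molecules of the two sides at ωB97M-V/def2-TZVP//B3LYP-D3(BJ)/def2-SVP in the gas phase for the methyl member, -43.1 kcal/mol, and that for the bromo member, -44.0 kcal/mol, are about the same. Beside these stands a second pair of barriers: the barrier in electronic energy above the separated molecules at B3LYP-D3(BJ)/def2-SVP in the gas phase for the bromo member, 8.4 kcal/mol, is higher than that for the methyl member, 5.0 kcal/mol.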